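What would somebody make of `N/[N:5]=[C:3](\N)[C:1](=O)[O:8]N>>N[N:5]([O:8]N)[C:3](N)=[C:1]=O` with nothing but the drawing to go on? The forecaster thought of an aminooxy group moving within one molecule. As drawn, C1-O8 breaks and O8-N5 forms, and the reacting atoms C1, C3, N5 and O8 make a ring of four atoms at the transition state. The forecaster reasoned that a shift through four centres is electronically poor. It reasoned that O8 has to bridge two atoms while C1 still keeps hold of it. The amino groups were thought to ease the loosening of the carbon-oxygen bond somewhat. The forecaster judged that the product gives up a fairly strong carbon-oxygen bond and a conjugated framework for a weak nitrogen-oxygen bond and a ketene, so the step should cost energy. From that cost it inferred that the transition state would be late. It expected the breaking bond to be well stretched at the saddle point and the forming bond to be still longer than its final value. It expected a barrier in the range of four-centre migrations.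

What has to be known before anything else? The geometry of the ring. The starting structure has C1-O8 measuring 1.34 Å at the reactant end of the path, and the calculation gives C1-O8 measuring 1.95 Å at the transition state. On this length: the forecast of 2.00 Å for C1-O8 was 0.05 Å too long, which counts as a hit. How close has O8 come to N5 at that point? The calculation gives O8-N5 measuring 1.90 Å, to be set beside O8-N5 measuring 1.45 Å at the product end of the path. On this length: the blind forecast of 1.85 Å for O8-N5 at the transition state was 0.05 Å too short, which counts as a hit.

Distances alone do not tell how far the bonding has changed, so a second kind of quantity is needed. A word on definitions: the bond orders are of Wiberg's kind, in the IAO basis and the charges are IAO charges, at B3LYP-D3(BJ)/def2-SVP. The saddle point shows C1-O8 with a bond order of 0.30 at the transition state and O8-N5 with a bond order of 0.46. Read as progress, C1-O8 stands at 74% of its change in bond order, and O8-N5 stands at 51% of its change in bond order. As for the sequence, at the transition state, C1-O8 is further along than O8-N5. The calculation also gives a synchronicity of 0.82 at the transition state. What of the carbon skeleton? There the calculation gives C1-C3 with a bond order of 1.55 at the transition state and C3-N5 with a bond order of 0.94. Averaged over the pair, the two forming and breaking bonds have made 62% of their change in bond order on average. On the position of the saddle point along the path: the blind forecast that the transition state would be late holds: the saddle point is late.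

Only the energies remain, and they need a convention: what follows is electronic energy at ωB97M-V/def2-TZVP on geometries from B3LYP-D3(BJ)/def2-SVP in the gas phase wherever nothing else is named, with each barrier counted from the minimum at the reactant end of the path. What does the step cost from end to end? The calculation gives a reaction energy of 69.3 kcal/mol in electronic energy between the minima at the two ends of the path at ωB97M-V/def2-TZVP//B3LYP-D3(BJ)/def2-SVP in the gas phase. How high is the climb, and how does the answer depend on the functional? The geometry level itself gives a barrier of 74.0 kcal/mol in electronic energy above the minimum at the reactant end of the path at B3LYP-D3(BJ)/def2-SVP in the gas phase. A second functional gives a barrier of 81.5 kcal/mol in electronic energy above the minimum at the reactant end of the path at M06-2X/def2-TZVP//B3LYP-D3(BJ)/def2-SVP in the gas phase. The third gives a barrier of 77.9 kcal/mol in electronic energy above the minimum at the reactant end of the path at ωB97M-V/def2-TZVP//B3LYP-D3(BJ)/def2-SVP in the gas phase. On the barrier: the blind forecast of 44.0 kcal/mol for the barrier in electronic energy above the minimum at the reactant end of the path at ωB97M-V/def2-TZVP//B3LYP-D3(BJ)/def2-SVP in the gas phase was 33.9 kcal/mol too low.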